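`C[O:9][CH2:5][CH:8](N)[O:4]O>>C[O:9][CH:8](N)[CH2:5][O:4]O` is the first reaction, `NC(=O)[C@@H]1[NH:11][CH2:10]1>>NC(=O)[C@@H]1[NH2+:11][CH-:10]1` the second reaction. How close to each other do the barriers of the exchange of two oxygen groups between neighbouring carbons and of the hydrogen shift from carbon to nitrogen in a three-membered ring lie, in electronic energy and in free energy?

The reactant of the first reaction, `C[O:9][CH2:5][CH:8](N)[O:4]O`, is an open chain. A methyl group is bonded to the ether oxygen O9, O9 to the methylene carbon C5, and C5 to the carbon C8. C8 bears one hydrogen, an amino group and the oxygen O4. O4 carries a hydroxyl group and is the inner oxygen of a hydroperoxy group. Four bonds change. C8-O9 forms and C5-O4 forms; C8-O4 breaks and C5-O9 breaks. The methoxy group passes from C5 to C8 and the hydroperoxy group from C8 to C5. O9 stays bonded to its methyl group and O4 to its hydroxyl group. The carbon-carbon bond between the two centres, the amino group and every bond to hydrogen are drawn alike on the two sides. At the transition state the reacting atoms O9, C5, O4 and C8 form a ring of four atoms. The product `C[O:9][CH:8](N)[CH2:5][O:4]O` has the amino group and the methoxy oxygen O9 on the same carbon, C8, and the hydroperoxy group on the methylene carbon C5. What is new is a carbon that bears nitrogen and ether oxygen; what is gone is the carbon that bore nitrogen and peroxide oxygen side by side.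

The reactant of the second reaction, `NC(=O)[C@@H]1[NH:11][CH2:10]1`, is a ring of three atoms: the nitrogen N11, the methylene carbon C10 and a stereocentre that bears a primary carboxamide group. The carboxamide group, a carbonyl group with an amino group on it, is attached to the ring by one carbon-carbon bond. N11 carries one hydrogen, C10 two, and H10 is one of the two on C10. Two bonds change: N11-H10 forms and C10-H10 breaks. H10 passes from a ring carbon to the ring nitrogen next to it. In the product `NC(=O)[C@@H]1[NH2+:11][CH-:10]1` N11 carries two hydrogens and a positive formal charge, C10 keeps one hydrogen and has a negative formal charge, and the two charged atoms are bonded to each other. The three ring bonds, the carboxamide group and the configuration at the stereocentre are drawn alike on the two sides.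

Read off the drawings, the two reactions are alike in several points. Each is an isomerisation: every atom of the reactant is found again in one product molecule. Each moves a group between two atoms that are bonded to each other, and each molecule holds nitrogen and oxygen. They part in others. The product of the first reaction is drawn free of formal charges, the product of the second reaction with two. The chain of the first reaction is open at either end of the path, whereas the second reaction begins and ends with a ring of three atoms. The first reaction changes four bonds among carbon and oxygen, the second reaction two bonds that meet at one hydrogen. On the atoms that take part, one or more of the bonds that form or break in the second reaction end at a hydrogen atom, in the first reaction none does; both start from one molecule and end as one.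

The level is ωB97M-V/def2-TZVP on geometries from B3LYP-D3(BJ)/def2-SVP in the gas phase throughout; each barrier is counted from the minimum at the reactant end of the path. Zero-point and thermal terms come from a frequency calculation at B3LYP-D3(BJ)/def2-SVP, at 298.15 K. The first reaction's barrier in kcal/mol: electronic energy 69.2; with zero-point energy 66.3; enthalpy 66.4; free energy (harmonic, 1 atm) 66.5; free energy (low modes after Grimme, 1 M) 66.3. From electronic energy to free energy, the second reaction's barrier in kcal/mol reads 70.2 (electronic energy), 66.3 (zero-point energy added), 66.5 (enthalpy), 66.0 (free energy, harmonic, 1 atm), 66.1 (free energy, low modes after Grimme, 1 M). Moving the standard state from 1 atm to 1 M leaves both free-energy barriers as they are: in each reaction one species goes in and one saddle point comes out. The low modes' treatment after Grimme moves the first reaction's barrier by -0.2 and the second's by +0.1 kcal/mol in the last step, apart from the standard state.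

For the exchange of the methoxy and hydroperoxy groups, among the 2,894 reactions from one molecule with no hydrogen among the atoms whose bonds form or break, whose changing bonds close a ring of four, the zero-point step has a median of -1.9 and its first and last tenth at -3.3 and -0.8 kcal/mol: the first reaction's, -2.9 kcal/mol, lies between these two tenths. Likewise for the shift of H10 from C10 to N11, among the 624 reactions from one molecule, where a hydrogen goes from carbon to nitrogen, the zero-point step has a median of -3.9 and its first and last tenth at -4.9 and -3.1 kcal/mol: the second reaction's, -3.9 kcal/mol, lies between these two tenths. Side by side for the hydrogen shift and the oxygen exchange, zero-point energy shifts the second reaction's barrier by -3.9 and the first reaction's by -2.9 kcal/mol; 1.0 kcal/mol lies between the two steps, and the lower one is the second reaction's. Counting bonds to hydrogen off the drawings gives nine in the open chain: three in the methyl group, two on C5, one on C8, two in the amino group and one in the hydroperoxy group. The three-membered ring compound has six: two in the carboxamide group, one at the stereocentre, two on C10 and one on N11. In the computed spectra, the first reaction has nine modes above 2,500 cm-1 in the reactant and nine at the saddle point; the second has six and five; in both the first count equals the number of bonds to hydrogen atoms. C10-H10 breaks in the second reaction and is one of its six bonds to hydrogen. Sorted by wavenumber, the modes above 2,500 cm-1 move the first reaction's barrier by +0.4 and the second's by -4.7 kcal/mol: the second reaction's part is the lower by 5.1 kcal/mol; all other modes together move the first's by -3.3 and the second's by +0.8 kcal/mol. With the hydrogen shift placed beside the oxygen exchange, as in 79 of 100 pairs of this kind, the reaction with a hydrogen among the atoms whose bonds form or break has the lower zero-point step. In the second reaction the bond to hydrogen that is being broken has lost its stiff stretch at the saddle point: that motion has become the way over the barrier; half a quantum of a stretch near 3,000 cm-1, some 4 kcal/mol, is no longer there to be paid. For the oxygen exchange and the hydrogen shift, in electronic energy and in free energy (low modes after Grimme, 1 M) alike the two barriers lie within 1.0 kcal/mol of each other.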